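`Cc1cc(F)c[n:3]c1.C[C:9](=[O:6])[O:5][OH:4]`

In the pyridine the reacting atom is the ring nitrogen N3. Its two ring neighbours bear hydrogen, and the methyl group and the fluorine stand on the next ring carbons, one on each side. In the peracid, O4 carries H4 and is joined to O5, and O5 is joined to the carbonyl carbon C9, which also bears the carbonyl oxygen O6 and a methyl group. The step as drawn is `Cc1cc(F)c[n:3]c1.C[C:9](=[O:6])[O:5][OH:4]>>Cc1cc(F)c[n+:3]([O-:4])c1.C[C:9]([OH:6])=[O:5]`.

The step drawn here, read from left to right, is an oxidation of a pyridine at nitrogen to its N-oxide by a peracid.

Reading the two sides against each other, N3-O4 and H4-O6 form, while O4-H4 and O4-O5 break. O5-C9 gains double-bond character and C9-O6 drops to a single bond.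

The forecaster pictured one transition state and a single stage with no intermediate. The forecaster reasoned that the methyl group and the fluorine would roughly cancel in their effect on N3. The barrier should then be that of a typical peracid oxidation of a weakly deactivated ring nitrogen. The forecaster expected an early transition state because the peroxide bond was weak and the oxygen transfer strongly exothermic. It reasoned that the proton transfer to O6 would come as a consequence of the oxygen transfer. H4-O6 should therefore lag behind the breaking of O4-O5.

What a calculation can offer here is the path itself, and its terms need stating. Here the level is B3LYP-D3(BJ)/def2-SVP in the gas phase, energies are told in electronic energy and a barrier is measured from the complex of the two partners, save where something else is named. By bond order is meant the Wiberg bond order in the IAO basis, by charge the IAO charge.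

At N3 and O4, 5% of the way along the stretch of the path in which the bonds change, the electronic energy at B3LYP-D3(BJ)/def2-SVP in the gas phase lies 18.1 kcal/mol above the complex of the two partners; N3-O4 measures 2.13 Å (bond order 0.13), H4-O6 measures 1.74 Å (0.10), O4-H4 measures 0.99 Å (0.74), O4-O5 measures 1.54 Å (0.84).

Where on the path does the transition state stand? The transition state is reached at 46% of the stretch of the path in which the bonds change. The climb to that point comes out as a barrier of 32.2 kcal/mol at ωB97M-V/def2-TZVP//B3LYP-D3(BJ)/def2-SVP in the gas phase, in electronic energy, above the complex of the two partners. On the path itself the calculation reaches a barrier of 26.6 kcal/mol at B3LYP-D3(BJ)/def2-SVP in the gas phase, in electronic energy, above the complex of the two partners. The blind forecast of 14.0 kcal/mol for the barrier in electronic energy above the complex of the two partners at B3LYP-D3(BJ)/def2-SVP in the gas phase turned out 12.6 kcal/mol too low.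

The blind forecast that the transition state would be early holds: early or late is judged here by the bond orders: on average the four forming and breaking bonds have come 30% of their way at the transition state (early under 40%, late over 60%), which makes it early; the place on the way, in per cent of the stretch, is a second measure. Set N3-O4 beside O4-O5: at the transition state, N3-O4 is less advanced than O4-O5. For the bond that ties H4 to O4, at the transition state, O4-H4 is less advanced than N3-O4.

And do the bonds change together or one after the other? The blind forecast that O4-O5 would change before H4-O6 along the path holds: along the path H4-O6 lags behind O4-O5. The peroxide bond gives one marker of pace: O4-O5 has made half of its change by 42% of the stretch of the path in which the bonds change. The new bond at N3 gives another: N3-O4 has made half of its change by 58% of that stretch. The blind forecast that the path would run in one stage holds: along the path the bonds change in one stage.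

For the atoms O4, H4 and O6, the calculation supplies one further point on the path: 100% of the way along the stretch of the path in which the bonds change, the electronic energy at B3LYP-D3(BJ)/def2-SVP in the gas phase lies 5.8 kcal/mol below the complex of the two partners; N3-O4 measures 1.37 Å (bond order 1.15), H4-O6 measures 1.03 Å (0.66), O4-H4 measures 1.52 Å (0.20), O4-O5 measures 2.30 Å (0.02). The point at 100% of that stretch is not the path's end: its energy stands 24.7 kcal/mol above the minimum at the product end of the path. The calculation gives a reaction energy of -30.5 kcal/mol at B3LYP-D3(BJ)/def2-SVP in the gas phase, in electronic energy, between the minima at the two ends of the path.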